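Student: What does it cost the substrate's ring nitrogen to push bromide off the allyl bromide?

Tutor: Let us put it sharply: how high is the barrier to joining that nitrogen to the carbon that bears the bromine? We begin with the reaction as drawn: `C(=C\C[N:9]1CCN(CC1)C)/C(=O)Nc1ccccc1.C=C[CH2:7][Br:6]>>C1CN(CC[N+:9]1(C/C=C/C(Nc1ccccc1)=O)[CH2:7]C=C)C.[Br-:6]`. The step is an SN2 attack on an alkyl halide by a tertiary amine.

Now read the structures. The substrate has a six-membered ring with two nitrogens facing each other. One ring nitrogen bears a methyl group. The other, N9, bears a chain that runs through a carbon-carbon double bond to an amide with a phenyl group on its nitrogen. N9 has three carbon neighbours on the left and four on the right, where it has a formal positive charge. C7 is a methylene carbon between Br6 and a vinyl group. Two bonds change: N9-C7 forms and C7-Br6 breaks.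

Take the two outer pictures: the reactant has C7-Br6 at 1.96 Å at the start of the path, and the product has N9-C7 measuring 1.52 Å at the path's end. What lies between them? Around C7 the calculation finds lengths of 2.05 Å for N9-C7 and 2.56 Å for C7-Br6 at the saddle point, and an angle N9-C7-Br6 of 158° at the saddle.

How much of each bond is present in that structure? To define the terms, Wiberg bond orders and charges were computed with GFN2-xTB. The computed values are N9-C7 with a bond order of 0.32 in the transition structure and C7-Br6 with a bond order of 0.46. Which of the two reactants gives electrons? The substrate has given up charge at the saddle point, and the allyl bromide has taken up charge at the transition state.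

Now we can return to your question about the cost. A neural network potential named OrbMol v2 provided structures and energies. For the energy, the measure is gas-phase free energy (298 K, 1 atm, Grimme's treatment of low modes), from the complex of both partners, where nothing else is named. The step comes out with a barrier of 27.6 kcal/mol. The path was followed from a single starting conformer. The potential mimics ωB97M-V with def2-TZVPD.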